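Begin with what the drawing settles, before any number is allowed in. The reaction is `C/[N+:4]([CH2-:9])=[CH:2]/C.CC[C:3]#[C:5]C>>CC[C:3]1=[C:5](C)[C@@H:2](C)[N:4](C)[CH2:9]1`: the molecule `C/[N+:4]([CH2-:9])=[CH:2]/C` meets the alkyne `CC[C:3]#[C:5]C`, and C2-C5 and C9-C3 form to close a five-membered ring. N4 carries a methyl group and stands between two carbons: C9 is a methylene end, and C2 bears a methyl group. N4 is drawn with a double bond to C2 in the reactant and with a single one in the product. The triple bond between C3 and C5 is drawn double in the product. C5 bears a methyl group in both members.

The second member is `C/[N+:4]([CH2-:9])=[CH:2]/C.C[C:5]#[C:3]C(F)(F)F>>C[N:4]1[CH2:9][C:3](C(F)(F)F)=[C:5](C)[C@@H:2]1C`, with the alkyne `C[C:5]#[C:3]C(F)(F)F`. The one change is the group on C3: ethyl in one member, trifluoromethyl in the other. C3 gains a bond, and the varied group sits directly on that reacting atom.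

What should such a group do to the barrier? The forecaster reasoned that the nitrogen partner would act as a strongly nucleophilic dipole and that the empty orbital of the alkyne would control the barrier. It argued that a trifluoromethyl group would pull that orbital down and strengthen the interaction, while an ethyl group would donate weakly. The forecaster judged that the sizes of the two groups would roughly cancel. The forecaster expected the trifluoromethyl member to have the lower barrier and put a figure on the gap.

Unless the sentence names something else, read every energy as electronic energy at ωB97M-V/def2-TZVP on geometries from B3LYP-D3(BJ)/def2-SVP in the gas phase and every barrier as measured from the separated molecules. The blind forecast that the trifluoromethyl member would have the lower barrier holds: the barrier in electronic energy above the separated molecules at ωB97M-V/def2-TZVP//B3LYP-D3(BJ)/def2-SVP in the gas phase for the trifluoromethyl member, -3.1 kcal/mol, is lower than that for the ethyl member, 4.9 kcal/mol. Now the size of the gap. The blind forecast of 5.0 kcal/mol for the gap by which the trifluoromethyl member would lie below the other, both barriers taken in electronic energy above the separated molecules at ωB97M-V/def2-TZVP//B3LYP-D3(BJ)/def2-SVP in the gas phase, came out 3.0 kcal/mol too small. Between the two members, the barrier in electronic energy above the separated molecules at ωB97M-V/def2-TZVP//B3LYP-D3(BJ)/def2-SVP in the gas phase of the ethyl member lies 8.0 kcal/mol above that of the trifluoromethyl member. A sceptic asks next whether the ordering hangs on one level of energy. Here the level of the geometries has its say: the barrier in electronic energy above the separated molecules at B3LYP-D3(BJ)/def2-SVP in the gas phase for the trifluoromethyl member, -6.0 kcal/mol, is lower than that for the ethyl member, 2.1 kcal/mol.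

Barriers leave open what the atoms are doing at the top of the path, and that calls for distances and charges. By bond order is meant the Wiberg bond order in the IAO basis, by charge the IAO charge, at B3LYP-D3(BJ)/def2-SVP. The varied group stands on C3. The bond to ask about next is C9-C3. C9-C3 at the transition state of the ethyl member, 2.45 Å, is shorter than that bond at the transition state of the trifluoromethyl member, 2.55 Å. What about the far end of the alkyne? C2-C5 at the transition state of the trifluoromethyl member, 2.60 Å, is longer than that bond at the transition state of the ethyl member, 2.47 Å.

How evenly do the two new bonds form within each member? C2-C5 at the transition state of the ethyl member, 2.47 Å, and C9-C3, 2.45 Å, are about the same; at the transition state of the ethyl member, C9-C3 and C2-C5 are about equally far along. C2-C5 at the transition state of the trifluoromethyl member, 2.60 Å, is longer than C9-C3, 2.55 Å; C9-C3 and C2-C5 are about equally far along at the transition state of the trifluoromethyl member. Where on the path do the two saddle points stand? The transition state is early in both members.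

The alkyne carbons are the atoms to check for charge. The charge on C3 at the transition state of the ethyl member, -0.10 e, is more positive than that at the transition state of the trifluoromethyl member, -0.17 e, and the charge on C5 at the transition state of the trifluoromethyl member, -0.02 e, is more positive than that at the transition state of the ethyl member, -0.10 e. For the two reacting carbons of the other partner, the two members are about the same in the charge on C2 and the charge on C9, all at the transition state.

Where does the step end? The reaction energy in electronic energy between the separate, relaxed molecules of the two sides at ωB97M-V/def2-TZVP//B3LYP-D3(BJ)/def2-SVP in the gas phase for the trifluoromethyl member, -89.6 kcal/mol, is lower than that for the ethyl member, -83.0 kcal/mol.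

And the C2-C5 distance at the transition state: does it go with the barrier in this pair?

In this pair the lower barrier in electronic energy above the separated molecules at ωB97M-V/def2-TZVP//B3LYP-D3(BJ)/def2-SVP in the gas phase goes with the longer C2-C5 distance at the transition state.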